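What do the drawn structures say before any energy is known? The diene `[CH2:7]=[CH:2][C:4](=[CH2:8])CCC` carries a propyl group on C4, one of its two inner carbons, and C2 beside it bears only hydrogen. Its outer carbons C7 and C8 are both methylene ends. The partner `N#C/[CH:9]=[CH:6]/Cl` has a cyano group on C9 and a chlorine on C6, on opposite sides of the double bond. In the product `CCC[C:4]1=[CH:2][CH2:7][C@H:6](Cl)[C@@H:9](C#N)[CH2:8]1` the bonds C7-C6 and C8-C9 are new bonds. C7-C2, C4-C8 and C6-C9 each drop to a single bond, and C2-C4 rises to a double bond. At the transition state the reacting atoms form a ring of six atoms, and its shape is endo.

How high would the climb be, judged from the structures alone? The forecaster reasoned that the cyano group should make the alkene more reactive toward an alkyl-substituted diene. It reasoned that the chlorine would help only slightly electronically, and that it would add a cost of its own. For the reaction energy the forecaster argued that trading two pi bonds for two sigma bonds should release much energy, and that the lost conjugation of the cyano group with the alkene would offset only a small part.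

Before any number can be weighed, its convention has to be known: unless something else is named, an energy here is an electronic energy at ωB97M-V/def2-TZVP on geometries from B3LYP-D3(BJ)/def2-SVP in the gas phase, and a barrier is counted from the separated molecules. For this saddle point the calculation finds a barrier in electronic energy above the separated molecules at ωB97M-V/def2-TZVP//B3LYP-D3(BJ)/def2-SVP in the gas phase that comes to 18.9 kcal/mol. On the climb, the blind forecast of 21.0 kcal/mol for the barrier in electronic energy above the separated molecules at ωB97M-V/def2-TZVP//B3LYP-D3(BJ)/def2-SVP in the gas phase came out 2.1 kcal/mol too high. The energy of the ring closure is the other open point, and here the blind forecast of -40.0 kcal/mol for the reaction energy in electronic energy between the separate, relaxed molecules of the two sides at ωB97M-V/def2-TZVP//B3LYP-D3(BJ)/def2-SVP in the gas phase came out 10.9 kcal/mol too high.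

Which barrier is that, though? The kind of energy has to be named. With the vibrations counted, going from electronic energy to electronic energy with zero-point energy at B3LYP-D3(BJ)/def2-SVP in the gas phase raises the barrier, counted from the separated molecules, by 1.4 kcal/mol. One step on, going from electronic energy to enthalpy at B3LYP-D3(BJ)/def2-SVP in the gas phase moves the barrier, counted from the separated molecules, by 0.7 kcal/mol, which counts as about the same. Next, going from electronic energy to free energy (harmonic, 1 atm) at B3LYP-D3(BJ)/def2-SVP in the gas phase raises the barrier, counted from the separated molecules, by 13.7 kcal/mol. What about the softest vibrations? In the treatment after Grimme, each vibration's entropy lies between that of a harmonic oscillator and that of a free rotor, closer to the rotor the softer the vibration, while zero-point energy and enthalpy stay harmonic. With it, going from electronic energy to free energy (low modes after Grimme, 1 atm) at B3LYP-D3(BJ)/def2-SVP in the gas phase raises the barrier, counted from the separated molecules, by 14.9 kcal/mol.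

Does the number also depend on the level, with the geometries kept? Side by side, the barrier in electronic energy above the separated molecules in the gas phase, always with the saddle point and the minima on both sides as optimised at B3LYP-D3(BJ)/def2-SVP, comes to 12.8 kcal/mol at B3LYP-D3(BJ)/def2-SVP, 12.3 kcal/mol at B3LYP-D3(BJ)/6-31G(d), 18.5 kcal/mol at M06-2X/def2-TZVP and 18.9 kcal/mol at ωB97M-V/def2-TZVP. Against the geometry's own level, in electronic energy in the gas phase, the change from B3LYP-D3(BJ)/def2-SVP to M06-2X/def2-TZVP//B3LYP-D3(BJ)/def2-SVP raises the barrier, counted from the separated molecules, by 5.7 kcal/mol.

What remains to be fixed is the standard state, and for it the computed result is a barrier in free energy (harmonic, 1 M) above the separated molecules at ωB97M-V/def2-TZVP//B3LYP-D3(BJ)/def2-SVP in the gas phase that comes to 30.8 kcal/mol.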